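Student: When someone quotes the barrier of this rearrangement, which number do they mean?

Tutor: Start with the structures. The reactant `[CH2:5]=[CH:4][CH2:9][O:10][c:6]1cc[c:1](O)[cH:11][cH:2]1` is a benzene ring that carries an allyloxy group on C6 and a hydroxyl group on the opposite ring carbon, C1. C2 sits next to C6 and bears only a hydrogen. The oxygen O10 is joined to the methylene carbon C9, and the allyl chain ends at C5. On the way to `[CH2:9]=[CH:4][CH2:5][C@H:2]1[CH:11]=[C:1](O)C=C[C:6]1=[O:10]` the bond C2-C5 forms and O10-C9 breaks. C6-O10 and C4-C9 rise to double bonds, C4-C5 drops to a single bond, and C2 becomes a saturated carbon bearing the allyl group. At the transition state six of the labelled atoms form a ring, in a boat shape.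

The forecaster reasoned that the ring would have to give up its benzene character partway along the path. It reasoned that the boat shape would add a penalty through repulsion between the two allylic fragments. The hydroxyl group was expected to help the new bond at C2 a little. For the reaction energy the forecaster argued that the new carbonyl group, the new carbon-carbon bond and the conjugated hydroxyl group would make up for the lost benzene ring, so the dienone was expected to lie below the reactant.

Now a convention: unless something else is named, an energy here is an electronic energy at ωB97M-V/def2-TZVP on geometries from B3LYP-D3(BJ)/def2-SVP in the gas phase, and a barrier is counted from the reactant at its lowest located minimum. The saddle point then shows a barrier in electronic energy above the reactant at its lowest located minimum at ωB97M-V/def2-TZVP//B3LYP-D3(BJ)/def2-SVP in the gas phase that comes to 44.1 kcal/mol. On the height of this climb, the blind forecast of 37.0 kcal/mol for the barrier in electronic energy above the reactant at its lowest located minimum at ωB97M-V/def2-TZVP//B3LYP-D3(BJ)/def2-SVP in the gas phase was 7.1 kcal/mol too low. The blind forecast of -3.0 kcal/mol for the reaction energy in electronic energy between the separate, relaxed molecules of the two sides at ωB97M-V/def2-TZVP//B3LYP-D3(BJ)/def2-SVP in the gas phase was 11.1 kcal/mol too low.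

Next come the other kinds of energy. With the vibrations at rest included, going from electronic energy to electronic energy with zero-point energy at B3LYP-D3(BJ)/def2-SVP in the gas phase lowers the barrier, counted from the reactant at its lowest located minimum, by 1.8 kcal/mol. As for the enthalpy, going from electronic energy to enthalpy at B3LYP-D3(BJ)/def2-SVP in the gas phase lowers the barrier, counted from the reactant at its lowest located minimum, by 2.1 kcal/mol. Then, going from electronic energy to free energy (harmonic, 1 atm) at B3LYP-D3(BJ)/def2-SVP in the gas phase moves the barrier, counted from the reactant at its lowest located minimum, by 0.9 kcal/mol, which counts as about the same. Once the low modes are treated after Grimme, going from electronic energy to free energy (low modes after Grimme, 1 atm) at B3LYP-D3(BJ)/def2-SVP in the gas phase lowers the barrier, counted from the reactant at its lowest located minimum, by 1.3 kcal/mol. The standard state of a free energy for a dissolved species is a fixed concentration of one mole per litre in place of a fixed gas pressure. For this one-molecule step the calculation gives a barrier in free energy (harmonic, 1 M) above the reactant at its lowest located minimum at ωB97M-V/def2-TZVP//B3LYP-D3(BJ)/def2-SVP in the gas phase that comes to 43.2 kcal/mol.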